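The bonds to be made and broken can be read from the labels of the reaction `C[c:6]1[n:3][n:7][n:9](-c2cccc(-c3ccoc3)c2)[n:2]1>>C[C:6]#[N+:2][N-:9]c1cccc(-c2ccoc2)c1.[N:3]#[N:7]`. Two bonds break, C6-N3 and N9-N7, and no new connection between atoms is drawn on the product side. The other two changes lie in bonds that exist from the start: C6-N2 and N7-N3 are ring bonds of the reactant, and both are triple bonds as drawn in the products.

The reactant `C[c:6]1[n:3][n:7][n:9](-c2cccc(-c3ccoc3)c2)[n:2]1` is a tetrazole, a five-membered ring of one carbon and four nitrogens. Going round the ring from the carbon gives C6, N3, N7, N9, N2 and back to C6. C6 bears the methyl group and N9 bears the aryl group, a phenyl ring with a furyl group in the meta position. Breaking C6-N3 and N9-N7 releases N3 and N7 as the pair `N#N`, dinitrogen. The remaining atoms form the open chain of `C[C:6]#[N+:2][N-:9]c1cccc(-c2ccoc2)c1`, in which C6 is joined to N2, N2 to N9, and N9 to the aryl group. This product is a nitrile imine, drawn with a formal positive charge on N2 and a formal negative charge on N9. The phenyl ring and the furan ring take part in none of the bond changes. So one uncharged ring gives two fragments. How high is the barrier to this fragmentation?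

Each number in a solvent rests on single points at the gas-phase geometries, in electronic energy at B3LYP-D3(BJ)/def2-SVP, and is set against the gas phase; the barrier is counted from the minimum at the reactant end of the path; up to 0.5 kcal/mol counts as about the same. The calculation finds for this loss of dinitrogen a barrier of 39.4 kcal/mol in the gas phase. Acetonitrile raises the barrier by 0.8 kcal/mol in the conductor-like model and raises it by 1.5 kcal/mol in SMD. N2 is bonded to C6 and to N9 on both sides of the reaction. Toluene raises the barrier by 0.5 kcal/mol in the conductor-like model and raises it by 1.3 kcal/mol in SMD: the first counts as about the same as in the gas phase. The methyl group stays on C6 and the aryl group stays on N9. Acetonitrile and toluene leave the barrier about where the other does, 0.3 kcal/mol apart, both in the conductor-like model. Charges are IAO charges. The labelled atoms are C6, N2, N3, N7 and N9, the ring atoms of the tetrazole as drawn; C6-N3 and N9-N7 break, and C6-N2 and N7-N3 are the triple bonds drawn in the products. Signs aside, the labelled atoms bear 0.50 e less charge at the transition state than at the reactant end of the path. Of every 100 steps computed alike whose labelled atoms bear over 0.10 e less charge, signs aside, at the transition state, acetonitrile in the conductor-like model lowers the barrier in 31, leaves it about the same in 36 and raises it in 33: this step is one of the 33 with the higher barrier; in SMD acetonitrile raises this step's barrier.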